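As drawn, the alkene `[CH2:7]=[C:8](C)C(C)C` carries a methyl group and an isopropyl group on C8, while C7 is an unsubstituted methylene end. The peracid `C[C:9](=[O:1])[O:6][OH:3]` has a methyl group on the carbonyl carbon C9, and the oxygen O3 that is to be handed over bears H3 and is joined to O6. In the step, C7-O3 forms and C8-O3 forms, which closes a three-membered ring in `CC(C)[C@@:8]1(C)[CH2:7][O:3]1`. O3-O6 breaks, O3-H3 breaks and H3-O1 forms, leaving `CC(=O)O`.

From the structures alone, the forecaster reasoned that bond making and bond breaking would be tightly coupled in one cyclic arrangement. It reasoned that the two alkyl groups on C8 should help the approach of the oxygen, and that the isopropyl group would partly offset this benefit. The forecaster judged a peracid with a plain methyl group to be moderately electrophilic, so it expected a barrier in the middle of the range usual for such epoxidations. For the reaction energy, the forecaster argued that two new carbon-oxygen bonds and a carbonyl (mistakenly counted, since it only replaces the peracid's own carbonyl) should outweigh the loss of the pi bond and of the weak peroxide bond. It expected the small ring to take back only part of that gain.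

A convention is needed once energies enter: unless something else is named, an energy here is an electronic energy at ωB97M-V/def2-TZVP on geometries from B3LYP-D3(BJ)/def2-SVP in the gas phase, and a barrier is counted from the separated molecules. For this saddle point the calculation gives a 20.7 kcal/mol barrier in electronic energy above the separated molecules at ωB97M-V/def2-TZVP//B3LYP-D3(BJ)/def2-SVP in the gas phase. On the height of the climb, the blind forecast of 15.0 kcal/mol for the barrier in electronic energy above the separated molecules at ωB97M-V/def2-TZVP//B3LYP-D3(BJ)/def2-SVP in the gas phase came out 5.7 kcal/mol too low. The overall change comes out as a -52.1 kcal/mol reaction energy in electronic energy between the separate, relaxed molecules of the two sides at ωB97M-V/def2-TZVP//B3LYP-D3(BJ)/def2-SVP in the gas phase. The blind forecast of -60.0 kcal/mol for the reaction energy in electronic energy between the separate, relaxed molecules of the two sides at ωB97M-V/def2-TZVP//B3LYP-D3(BJ)/def2-SVP in the gas phase came out 7.9 kcal/mol too low.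

The same saddle point can also be referred to another starting point. The two partners form a complex on their way in, and from there the computed value is a 25.9 kcal/mol barrier in electronic energy above the complex of the two partners at ωB97M-V/def2-TZVP//B3LYP-D3(BJ)/def2-SVP in the gas phase.

The level of theory is a further setting that can be varied on fixed geometries: keeping the structures of the saddle point and of the minima on both sides as B3LYP-D3(BJ)/def2-SVP gave them, the barrier in electronic energy above the separated molecules in the gas phase is 9.2 kcal/mol at B3LYP-D3(BJ)/def2-SVP, 12.6 kcal/mol at B3LYP/6-31G(d), 10.9 kcal/mol at B3LYP-D3(BJ)/def2-TZVP, 14.7 kcal/mol at PBE0-D3(BJ)/def2-TZVP and 20.7 kcal/mol at ωB97M-V/def2-TZVP. Against the level of the geometry itself, set against B3LYP-D3(BJ)/def2-SVP, B3LYP-D3(BJ)/def2-TZVP//B3LYP-D3(BJ)/def2-SVP raises the barrier, counted from the separated molecules, by 1.8 kcal/mol, both in electronic energy in the gas phase. With the other hybrid functional, set against B3LYP-D3(BJ)/def2-SVP, PBE0-D3(BJ)/def2-TZVP//B3LYP-D3(BJ)/def2-SVP raises the barrier, counted from the separated molecules, by 5.5 kcal/mol, both in electronic energy in the gas phase.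

The medium comes as the closing variation. For the polar medium, going from the gas phase to a conductor-like polarizable continuum model of acetonitrile at B3LYP-D3(BJ)/def2-SVP, in electronic energy, lowers the barrier, counted from the separated molecules, by 2.0 kcal/mol, whereas going from the gas phase to the SMD (solvation model based on density) continuum model of acetonitrile at B3LYP-D3(BJ)/def2-SVP, in electronic energy, moves the barrier, counted from the separated molecules, by 0.7 kcal/mol, which counts as about the same. For the apolar medium, going from the gas phase to the SMD (solvation model based on density) continuum model of toluene at B3LYP-D3(BJ)/def2-SVP, in electronic energy, moves the barrier, counted from the separated molecules, by 0.1 kcal/mol, which counts as about the same.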